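The ring of atoms in which the bonds change is the thing to pin down, and for that the step has to stand in view: `C[C:5](C#N)=[N+:1]=[N-:8].C[CH:9]=[S:7]>>C[C@@:5]1(C#N)[N:1]=[N:8][C@@H:9](C)[S:7]1`. As drawn, from left to right, this step is a 1,3-dipolar cycloaddition of a diazo compound to a thiocarbonyl group. C5 carries a methyl group and a cyano group, and C9 carries a methyl group and a hydrogen. Two bonds form, C5-S7 and N8-C9. C5-N1 drops to a single bond, and S7-C9 drops to a single bond. At the saddle point the reacting atoms form a ring of five atoms: C5, N1, N8, C9 and S7.

Where do the structures come from? The saddle point and the minima on both sides were optimised at B3LYP-D3(BJ)/def2-SVP, the geometry's own level. Each other level here is a single point on those structures. How high is the saddle point at the geometry's own level? What energy separates the two sides? And what has to be known of each other level: which barrier, which reaction energy, and what shift against the first barrier?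

The setting, unless another is named: electronic energy, B3LYP-D3(BJ)/def2-SVP, the gas phase, with a barrier measured from the separated molecules. For the saddle point, the calculation arrives at a barrier that comes to 2.6 kcal/mol in electronic energy above the separated molecules at B3LYP-D3(BJ)/def2-SVP in the gas phase. The relaxed minima of the two sides yield a reaction energy that comes to -27.7 kcal/mol in electronic energy between the separate, relaxed molecules of the two sides at B3LYP-D3(BJ)/def2-SVP in the gas phase.

What does M06-2X/6-31G(d) give for this saddle point? As a single point, it brings a barrier that comes to 4.5 kcal/mol in electronic energy above the separated molecules at M06-2X/6-31G(d)//B3LYP-D3(BJ)/def2-SVP in the gas phase. The two sides stand at a reaction energy that comes to -35.2 kcal/mol in electronic energy between the separate, relaxed molecules of the two sides at M06-2X/6-31G(d)//B3LYP-D3(BJ)/def2-SVP in the gas phase. How large is the shift? Set against B3LYP-D3(BJ)/def2-SVP, M06-2X/6-31G(d)//B3LYP-D3(BJ)/def2-SVP raises the barrier, counted from the separated molecules, by 1.9 kcal/mol; both barriers are in electronic energy in the gas phase.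

One level remains to be questioned, again as a single point on the structures already in hand. Its answer for the saddle point is a barrier that comes to 5.0 kcal/mol in electronic energy above the separated molecules at M06-2X/6-311+G(d,p)//B3LYP-D3(BJ)/def2-SVP in the gas phase. Between the two sides, the calculation has a reaction energy that comes to -33.4 kcal/mol in electronic energy between the separate, relaxed molecules of the two sides at M06-2X/6-311+G(d,p)//B3LYP-D3(BJ)/def2-SVP in the gas phase. And the shift at this last level? Set against B3LYP-D3(BJ)/def2-SVP, M06-2X/6-311+G(d,p)//B3LYP-D3(BJ)/def2-SVP raises the barrier, counted from the separated molecules, by 2.4 kcal/mol; both barriers are in electronic energy in the gas phase.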